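`CC(=O)[C:2]#[N+:9][O-:4].FC(F)(F)[CH:8]=[CH2:7]`

I start with the ring. Five atoms take part: C2, N9 and O4 from `CC(=O)[C:2]#[N+:9][O-:4]`, C7 and C8 from `FC(F)(F)[CH:8]=[CH2:7]`. C2-C8 forms. O4-C7 forms. That closes the ring of `CC(=O)[C:2]1=[N:9][O:4][CH2:7][C@H:8]1C(F)(F)F`. In the drawing C2-N9 goes from triple to double, and C8-C7 drops to a single bond. The acetyl group stays on C2. The trifluoromethyl group stays on C8. One step, one saddle point.

Now my questions. How high is that saddle point? Does its height depend on the kind of energy I quote? Does it depend on the level I quote it at?

I fix a convention: the level is ωB97M-V/def2-TZVP//B3LYP-D3(BJ)/def2-SVP in the gas phase and the energies are given in electronic energy, unless something else is named; a barrier is counted from the separated molecules. For the bare number, the calculation gives a 10.6 kcal/mol barrier in electronic energy above the separated molecules at ωB97M-V/def2-TZVP//B3LYP-D3(BJ)/def2-SVP in the gas phase.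

I go on through the kinds of energy. With the zero-point term, going from electronic energy to electronic energy with zero-point energy at B3LYP-D3(BJ)/def2-SVP in the gas phase moves the barrier, counted from the separated molecules, by 0.7 kcal/mol, which counts as about the same. Next the enthalpy. The enthalpy of activation is the enthalpy of the saddle point minus that of the starting molecules, thermal terms included. Here going from electronic energy to enthalpy at B3LYP-D3(BJ)/def2-SVP in the gas phase moves the barrier, counted from the separated molecules, by 0.2 kcal/mol, which counts as about the same. Then the free energy, where going from electronic energy to free energy (harmonic, 1 atm) at B3LYP-D3(BJ)/def2-SVP in the gas phase raises the barrier, counted from the separated molecules, by 13.4 kcal/mol. The resulting height is a 24.0 kcal/mol barrier in free energy (harmonic, 1 atm) above the separated molecules at ωB97M-V/def2-TZVP//B3LYP-D3(BJ)/def2-SVP in the gas phase. What do the low modes do when I treat them after Grimme? I get a 24.8 kcal/mol barrier in free energy (low modes after Grimme, 1 atm) above the separated molecules at ωB97M-V/def2-TZVP//B3LYP-D3(BJ)/def2-SVP in the gas phase.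

I leave the standard state for the end and turn to the level. The geometries stay as they are. I only exchange the method on top of them, and on the geometries optimised at B3LYP-D3(BJ)/def2-SVP, the saddle point's and those of the minima on both sides, the barrier in electronic energy above the separated molecules in the gas phase comes to 6.0 kcal/mol at B3LYP-D3(BJ)/def2-SVP, 9.2 kcal/mol at PBE0-D3(BJ)/def2-TZVP, 9.6 kcal/mol at ωB97X-D/def2-SVP, 13.2 kcal/mol at ωB97X-D/def2-TZVP and 10.6 kcal/mol at ωB97M-V/def2-TZVP. I take each against the geometry's own level. For the first, going from B3LYP-D3(BJ)/def2-SVP to PBE0-D3(BJ)/def2-TZVP//B3LYP-D3(BJ)/def2-SVP, in electronic energy in the gas phase, raises the barrier, counted from the separated molecules, by 3.2 kcal/mol. For the second, going from B3LYP-D3(BJ)/def2-SVP to ωB97X-D/def2-SVP//B3LYP-D3(BJ)/def2-SVP, in electronic energy in the gas phase, raises the barrier, counted from the separated molecules, by 3.6 kcal/mol. For the third, going from B3LYP-D3(BJ)/def2-SVP to ωB97X-D/def2-TZVP//B3LYP-D3(BJ)/def2-SVP, in electronic energy in the gas phase, raises the barrier, counted from the separated molecules, by 7.2 kcal/mol.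

One choice is left, the standard state. With the low modes after Grimme the same saddle point shows a 22.9 kcal/mol barrier in free energy (low modes after Grimme, 1 M) above the separated molecules at ωB97M-V/def2-TZVP//B3LYP-D3(BJ)/def2-SVP in the gas phase. With harmonic modes I arrive at a 22.1 kcal/mol barrier in free energy (harmonic, 1 M) above the separated molecules at ωB97M-V/def2-TZVP//B3LYP-D3(BJ)/def2-SVP in the gas phase.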